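`ClC[C:4](CCl)=[O+:9][O-:8].Fc1cc(F)cc(C[OH:1])c1`

Start with the bonds on your list: C4-O1 has to form, O8-H1 has to form and O1-H1 has to break, all in the step `ClC[C:4](CCl)=[O+:9][O-:8].Fc1cc(F)cc(C[OH:1])c1>>Fc1cc(F)cc(C[O:1][C:4](CCl)(CCl)[O:9][OH:8])c1`. The step drawn here, read from left to right, is an addition of the O-H bond of a single water or alcohol molecule across a carbonyl oxide, computed in the gas phase.

Take the left side apart. In `ClC[C:4](CCl)=[O+:9][O-:8]` you see C4 carrying two chloromethyl groups and a double bond to O9, and O9 in turn carrying O8. O9 bears the formal positive charge and O8 the formal negative one. The other molecule, `Fc1cc(F)cc(C[OH:1])c1`, is an alcohol: O1 holds H1 and is bonded to a methylene group, and that methylene group stands on a six-membered ring with two fluorine atoms.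

Now the right side. In `Fc1cc(F)cc(C[O:1][C:4](CCl)(CCl)[O:9][OH:8])c1` C4 has four single bonds: to O1, to O9 and to the two chloromethyl carbons. H1 has moved from O1 to O8, and the chain from C4 runs through O9 to O8 and ends in H1. C4-O9 drops to a single bond, and the formal charges on O9 and O8 are gone. Both new bonds land on the same chain of three atoms, C4, O9 and O8, one at each end of it.

How high the path climbs and how the atoms trade partners along it is for the calculation to say. For all the energies below, unless something else is named, barriers are counted from the complex of the two partners and given in electronic energy, in the gas phase, at B3LYP-D3(BJ)/def2-SVP. Bond orders are Wiberg bond orders in the IAO basis.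

Watch H1 between O1 and O8, and watch C4 and O1 as well. 26% into the stretch of the path in which the bonds change, the electronic energy at B3LYP-D3(BJ)/def2-SVP in the gas phase stands at 7.7 kcal/mol above the complex of the two partners; C4-O1 is 2.15 Å long (bond order 0.22), O8-H1 is 1.51 Å long (0.24), O1-H1 is 1.04 Å long (0.64).

Where does the transition state lie? The transition state is reached at 33% of the stretch of the path in which the bonds change. How high is it? The calculation finds a barrier that comes to 8.1 kcal/mol in electronic energy above the complex of the two partners at B3LYP-D3(BJ)/def2-SVP in the gas phase. Beside it stands a barrier that comes to 7.4 kcal/mol in electronic energy above the complex of the two partners at ωB97M-V/def2-TZVP//B3LYP-D3(BJ)/def2-SVP in the gas phase.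

How far have the bonds come at that point? At the transition state the three forming and breaking bonds stand, on average, at 26% of their change in bond order; under 40% counts as early and over 60% as late, so it is early; the per cent of the stretch measures something else, the place on the way. The path has a single stage.

Do O8-H1 and O1-H1 change together, or one after the other? Along the path O8-H1 and O1-H1 change together, and O8-H1 and O1-H1 are about equally far along at the transition state. And where on the stretch does each of the three bonds reach its midpoint? C4-O1 reaches half of its change at 44% of the stretch of the path in which the bonds change, O8-H1 reaches half of its change at 40% of that stretch, and O1-H1 reaches half of its change at 41% of that stretch.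

Now look once more at C4-O1, O8-H1 and O1-H1. 100% into the stretch of the path in which the bonds change, the electronic energy at B3LYP-D3(BJ)/def2-SVP in the gas phase stands at 26.5 kcal/mol below the complex of the two partners; C4-O1 is 1.43 Å long (bond order 0.93), O8-H1 is 0.98 Å long (0.81), O1-H1 is 1.88 Å long (0.06). At 100% of that stretch the path is not yet at its end: the energy there lies 3.3 kcal/mol above the minimum at the product end of the path. The calculation gives a reaction energy that comes to -29.8 kcal/mol in electronic energy between the minima at the two ends of the path at B3LYP-D3(BJ)/def2-SVP in the gas phase.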